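`COc1ccccc1[CH2:1][CH2:8][S@@:3](C)=[O:2]>>COc1ccccc1[CH:1]=[CH2:8].C[S:3][OH:2]`

`C[S@@:3](=[O:2])[CH2:8][CH2:1]c1ccoc1>>C[S:3][OH:2].c1cc([CH:1]=[CH2:8])co1`

Read from left to right, both reactions drawn here are of one class: each is a sulfoxide syn elimination.

One group is exchanged between the two structures: the 2-methoxyphenyl member carries a 2-methoxyphenyl group on C1, where the 3-furyl member carries a 3-furyl group. The rest of each reactant is drawn alike. A two-carbon chain, C1 and C8, runs from that group to the sulfoxide sulfur S3, which bears a methyl group and the oxygen O2. The 2-methoxyphenyl group is a benzene ring with a methoxy group on the ring carbon adjacent to the point of attachment. The 3-furyl group is a five-membered ring of four carbons and one oxygen, attached through the carbon one atom removed from that oxygen.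

In both members, H1 passes from C1 to O2: the H1-O2 bond forms and the H1-C1 bond breaks. The C8-S3 bond breaks in the same step, S3-O2 drops to a single bond, and C1-C8 rises to a double bond. The exchanged group is bonded directly to C1, a reacting atom and one end of the breaking H1-C1 bond. Each reaction gives an alkene, with C1 and C8 as its double-bonded carbons and the exchanged group on C1, and methanesulfenic acid, in which the methyl group, S3, O2 and H1 form one chain.

The barriers are given in electronic energy, in the gas phase; either member's barrier starts from the reactant at its lowest located minimum; both levels use one set of geometries, optimised at B3LYP-D3(BJ)/def2-SVP; at 1.0 kcal/mol or less a gap counts as too close to call.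

For the 2-methoxyphenyl member the barrier at M06-2X/def2-TZVP is 34.7 kcal/mol, for the 3-furyl member it is 33.8 kcal/mol; at 0.9 kcal/mol apart the two are too close to call.

At ωB97M-V/def2-TZVP, the 2-methoxyphenyl member has a barrier of 36.6 kcal/mol and the 3-furyl member one of 35.4 kcal/mol; between the two lies a gap of 1.2 kcal/mol, the 3-furyl member being the lower.

The barriers move by +1.9 kcal/mol for the 2-methoxyphenyl member and by +1.6 kcal/mol for the 3-furyl member between M06-2X/def2-TZVP and ωB97M-V/def2-TZVP; with its sign, as the 3-furyl member's barrier less the 2-methoxyphenyl member's, the gap reads -0.9 kcal/mol and then -1.2 kcal/mol: a move of 0.3 kcal/mol.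

For the 72 pairs counted in this class, which 66 reactions make up, a single barrier moves by a median of 1.7 kcal/mol, the gap of a pair by a median of 0.1 kcal/mol, signs left aside; eight of ten gaps stay within 0.4 kcal/mol; among the 55 pairs with a called gap at M06-2X/def2-TZVP the order is the same at ωB97M-V/def2-TZVP for 55, the other way round for none and too close to call for none; the count takes in this pair too.

Where a further pair of the class comes in, what the gap is at M06-2X/def2-TZVP serves as the estimate at ωB97M-V/def2-TZVP, and eight of ten stay within 0.4 kcal/mol of that; a barrier by itself moves by 1.7 kcal/mol in the median, at least twice as far as a gap (0.1 kcal/mol); none of these numbers says how accurate either level is.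

The gap of this pair moves by 0.3 kcal/mol, which lies within the 0.4 kcal/mol that covers eight cases of ten; too close to call at M06-2X/def2-TZVP, the pair's order is called at ωB97M-V/def2-TZVP: the 3-furyl member has the lower barrier.

How often such an estimate holds was counted on some computed cases of the class; for further cases it may hold less often.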